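The bonds to be made and broken are read from `ClC(Cl)(Cl)[C:5](=[NH:1])[O:7][CH2:8]/[CH:2]=[CH:3]/c1ccncc1>>ClC(Cl)(Cl)[C:5]([NH:1][C@@H:3](c1ccncc1)[CH:2]=[CH2:8])=[O:7]`: N1-C3 is new on the product side, and O7-C8 is gone. The step drawn here, read from left to right, is a [3,3]-sigmatropic rearrangement of an allylic imidate to an amide (the Overman type). The reactant, `[NH:1]=[C:5]([O:7][CH2:8]/[CH:2]=[CH:3]/c1ccncc1)C(Cl)(Cl)Cl`, is an imidate built on C5, which carries a trichloromethyl group, a double bond to N1 and a single bond to O7. N1 bears one hydrogen. O7 links C5 to C8, a methylene carbon with two hydrogens, and C8 is bonded to C2. C2 and C3 share a carbon-carbon double bond, drawn trans, with one hydrogen on each of them; across that double bond, C8 stands on C2 and a pyridine ring stands on C3. This six-membered ring is attached through the carbon opposite its ring nitrogen. The atoms N1, C5, O7, C8, C2 and C3 form an open chain of six atoms, with N1 and C3 at its two ends. The product, `[CH2:8]=[CH:2][C@@H:3]([NH:1][C:5](=[O:7])C(Cl)(Cl)Cl)c1ccncc1`, is an amide that bears the trichloromethyl group on C5. In it, C5-O7 rises to a double bond and N1-C5 drops to a single bond, with O7 bonded to C5 alone as a carbonyl oxygen. N1 now links C5 to C3 and bears one hydrogen. C2-C3 drops to a single bond and C8-C2 rises to a double bond, which makes C8 a terminal methylene end. C3 is a stereocentre in the product: it holds N1, C2, the pyridine ring and one hydrogen, and the product is drawn as one configuration of that centre. Both levels are run on one set of geometries, from B3LYP-D3(BJ)/def2-SVP; each reaction energy is taken between the reactant and the product, each at its lowest located minimum; electronic energies in the gas phase are used throughout. This step's reaction energy is -15.2 kcal/mol at B3LYP-D3(BJ)/def2-SVP and -13.5 kcal/mol at B3LYP-D3(BJ)/def2-TZVP; that is a shift of +1.7 kcal/mol. Over 279 counted steps of this class, the median shift is +1.6 kcal/mol, with eight of ten between +0.6 kcal/mol and +2.5 kcal/mol; this step is among those counted and lies inside that span. Given a further step of the class, the class's rule gives its reaction energy at B3LYP-D3(BJ)/def2-TZVP as the one at B3LYP-D3(BJ)/def2-SVP plus 1.6 kcal/mol, give or take 1.0 kcal/mol, that span's farthest reach from its median; what the margin covers is the shift's spread among the counted steps, not the error of either level. Worked on this step, -15.2 kcal/mol plus 1.6 kcal/mol makes -13.6 kcal/mol; the value computed at B3LYP-D3(BJ)/def2-TZVP is -13.5 kcal/mol; the difference, 0.1 kcal/mol, is inside the margin.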